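`CN(C)C(=O)[C:9]1=[CH:6][C@@H:1](C)[O:2]1>>CN(C)C(=O)[C:9](/[CH:6]=[CH:1]/C)=[O:2]`

`COC[C:9]1=[CH:6][C@@H:1](C)[O:2]1>>COC[C:9](/[CH:6]=[CH:1]/C)=[O:2]`

Read from left to right, both reactions drawn here are of one class: each is a four-electron ring opening of a 2H-oxete.

The two structures differ at one position, C9: the dimethylcarbamoyl member bears there a carbonyl carbon with a dimethylamino group on it, and the methoxymethyl member bears a methylene carbon with a methoxy group on it. The rest of the two reactants is the same. Each is a four-membered ring of O2, C1, C6 and C9, with a double bond between C9 and C6 and with O2 bridging C1 and C9. C1 is a stereocentre that carries a methyl group and a hydrogen. In both members the ring bond O2-C1 breaks, no bond forms between atoms that were apart, and the ring opens to a chain. The remaining ring bonds change order: O2-C9 rises to a double bond, C6-C1 rises to a double bond, and C9-C6 drops to a single bond. The varied group stands on a reacting atom: C9 is bonded to O2, an end of the breaking bond. The products are open-chain enones with C9 as the ketone carbon. In the product of the dimethylcarbamoyl member, that ketone carbon is joined directly to the amide carbonyl; in the product of the methoxymethyl member, it is joined to the methylene carbon.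

A gap is called only where it is larger than 1.0 kcal/mol; electronic energy and the gas phase hold for every barrier here; the zero of both barriers is the reactant at its lowest located minimum; one set of geometries, from B3LYP-D3(BJ)/def2-SVP, serves both levels. The barriers at M06-2X/def2-TZVP are 28.1 kcal/mol for the dimethylcarbamoyl member and 26.9 kcal/mol for the methoxymethyl member: the two lie 1.2 kcal/mol apart, and the methoxymethyl member has the lower barrier. At ωB97M-V/def2-TZVP the barrier is 25.3 kcal/mol for the dimethylcarbamoyl member and 24.4 kcal/mol for the methoxymethyl member; with 0.9 kcal/mol between the two, the barriers are too close to call. The change from M06-2X/def2-TZVP to ωB97M-V/def2-TZVP moves the dimethylcarbamoyl member's barrier by -2.8 kcal/mol and the methoxymethyl member's by -2.5 kcal/mol; the methoxymethyl member's barrier less the dimethylcarbamoyl member's makes a gap of -1.2 kcal/mol before the change and of -0.9 kcal/mol after, a move of 0.3 kcal/mol. Taking the counted pairs of the class together, 368 pairs of 264 reactions, the median size of a barrier's move is 2.6 kcal/mol, that of a gap's move 0.2 kcal/mol; 0.4 kcal/mol or less holds for eight of ten gaps; of the 296 pairs whose gap is called at M06-2X/def2-TZVP, the order is kept at ωB97M-V/def2-TZVP by 288, turned round by none and too close to call for 8; this pair is one of those counted. As for a further pair of this class, the gap at M06-2X/def2-TZVP stands for the gap at ωB97M-V/def2-TZVP, give or take 0.4 kcal/mol in eight cases of ten; a single barrier is another matter: its median move, 2.6 kcal/mol, is at least twice the gap's, 0.2 kcal/mol; these numbers are on the change of level alone, not on how true either level is. For this pair the gap's move is 0.3 kcal/mol: within the 0.4 kcal/mol of eight in ten; and the order that is called at M06-2X/def2-TZVP cannot be called at ωB97M-V/def2-TZVP.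

How often such an estimate holds was counted on some computed cases of the class; for further cases it may hold less often.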